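Let us begin with what is drawn on the board, `O=[N+]([O-])c1cccc([C:9]([S:5][CH2:7][CH:1]=[CH2:8])=[CH2:2])c1`. C9 carries three things: the nitrophenyl group, the sulfur S5 and a double bond to the methylene end C2. From S5 the chain runs on to the methylene C7, then to C1, which has a double bond to the methylene end C8. The nitro group stands on the aryl ring, outside the chain of reacting atoms. C2 and C8 bear only hydrogens. Trace the chain with a finger and you see that C2 and C8 are its two ends, so joining them closes a ring of six atoms: S5, C7, C1, C8, C2 and C9.

Now we write the reaction as drawn, `O=[N+]([O-])c1cccc([C:9]([S:5][CH2:7][CH:1]=[CH2:8])=[CH2:2])c1>>O=[N+]([O-])c1cccc([C:9](=[S:5])[CH2:2][CH2:8][CH:1]=[CH2:7])c1`. C2-C8 forms and S5-C7 breaks. C9-S5 rises to a double bond and C2-C9 drops to a single bond. C7-C1 rises to a double bond and C1-C8 drops to a single bond.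

Here is our fork, and it is an unusual one, with the same bonds changing on both branches. The two paths go by the names chair and boat. At the saddle point the six atoms of the ring lie roughly as in the chair form of cyclohexane on one path and as in its boat form on the other.

What would we look for in the structures? The forecaster reasoned that the boat would be eclipsed and would suffer a torsional penalty. The forecaster argued that C9 and C1 would meet face to face in the boat. It reasoned that the long, soft carbon-sulfur bonds would ease that penalty without removing it. The forecaster thought that the aryl group would add a mild further cost to the boat. It judged that the nitro group should leave the ordering alone. The forecaster expected that the chair path would have the lower barrier, and it expected a clear gap of a definite size.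

For the energies we need one convention: the level is ωB97M-V/def2-TZVP//B3LYP-D3(BJ)/def2-SVP in the gas phase, the energies are given in electronic energy and a barrier is counted from the reactant at its lowest located minimum, unless something else is named. The blind forecast that the chair path would have the lower barrier holds: the barrier in electronic energy above the reactant at its lowest located minimum at ωB97M-V/def2-TZVP//B3LYP-D3(BJ)/def2-SVP in the gas phase on the boat path, 31.7 kcal/mol, is higher than that on the chair path, 25.2 kcal/mol. As to the size of the gap, the blind forecast of 4.0 kcal/mol for the gap by which the chair path would lie below the other, both barriers taken in electronic energy above the reactant at its lowest located minimum at ωB97M-V/def2-TZVP//B3LYP-D3(BJ)/def2-SVP in the gas phase, came out 2.5 kcal/mol too small.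

Let us write that gap on the board by itself: the barrier in electronic energy above the reactant at its lowest located minimum at ωB97M-V/def2-TZVP//B3LYP-D3(BJ)/def2-SVP in the gas phase of the boat path lies 6.5 kcal/mol above that of the chair path. The chair path is favoured over the boat path, of the paths computed.

What, then, sets the two saddle points apart? We fix our vocabulary first: by bond order is meant the Wiberg bond order in the IAO basis, by charge the IAO charge, at B3LYP-D3(BJ)/def2-SVP. We start with the chair, where the optimised structure has 2.10 Å for C2-C8 and 2.27 Å for S5-C7 at the chair transition state. At the chair transition state, S5-C7 and C2-C8 are about equally far along. As for where the saddle points stand on the path, the transition state is central in both paths.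

Now we set the boat beside it, one bond at a time. At the breaking bond, S5-C7 at the boat transition state, 2.42 Å, is longer than that bond at the chair transition state, 2.27 Å. At the forming bond, C2-C8 at the chair transition state, 2.10 Å, is shorter than that bond at the boat transition state, 2.22 Å.

Next we ask about the charges. S5 is the atom that parts from C7, and it gets a column of its own on the board. The charge on S5 at the chair transition state, -0.02 e, is more positive than that at the boat transition state, -0.06 e. For the methylene carbons of the chain, the two paths are about the same in the charge on C2, the charge on C7 and the charge on C8, all at the transition state.

What about the far end of each path? Both paths arrive at one product, and the reaction energy in electronic energy between the reactant and the product, each at its lowest located minimum at ωB97M-V/def2-TZVP//B3LYP-D3(BJ)/def2-SVP in the gas phase on the chair path, -2.2 kcal/mol, and that on the boat path, -2.2 kcal/mol, are about the same. The geometry calculation brings a pair of barriers of its own, and the barrier in electronic energy above the reactant at its lowest located minimum at B3LYP-D3(BJ)/def2-SVP in the gas phase on the chair path, 18.4 kcal/mol, is lower than that on the boat path, 23.6 kcal/mol.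

Does the C2-C8 distance at the transition state go along with the barrier here?

In this pair the lower barrier in electronic energy above the reactant at its lowest located minimum at ωB97M-V/def2-TZVP//B3LYP-D3(BJ)/def2-SVP in the gas phase goes with the shorter C2-C8 distance at the transition state.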